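Student: How high is the barrier for `c1cc(C2CCCC2)[c:3]([N:5]=[N+:1]=[N-:9])[n:6]c1>>c1cc(C2CCCC2)[c:3]2[n:5][n:1][n:9][n:6]2c1`, and what does its transition state look like?

Tutor: On seeing these structures the forecaster thought that the pyridine nitrogen N6 would use its lone pair to attack the terminal azide nitrogen N9. Let us read the drawing with care. C3 is a carbon of the pyridine ring and stands directly beside N6. C3 carries the azide chain, which runs N5, then N1, then N9. The cyclopentyl group stands on the ring carbon at the other side of C3. Joining N9 to N6 closes a five-membered ring of C3, N5, N1, N9 and N6, fused to the pyridine. N6-N9 is the one bond that forms, and no bond breaks. The step drawn here, read from left to right, is an azide-tetrazole ring closure.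

Now follow the forecast. The forecaster reasoned that the azide would reorganise its double bonds while the new bond closed. It expected the azide to need a turn until N9 faced N6. It thought that this rotation and the lost conjugation between azide and ring would make up part of the barrier. The forecaster judged that the cyclopentyl group would push the azide toward the reactive orientation, and it expected that push to lower the barrier a little. It inferred that the new ring would make the step mildly favourable overall. The forecaster inferred a figure for the barrier from these considerations. It pictured the N6-N9 separation at the transition state as long, well beyond the finished bond yet inside van der Waals contact. The forecaster concluded that the step would have a central transition state.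

Let us turn to the calculation and begin with the energies. Barriers are counted from the reactant at its lowest located minimum; unless something else is named they are given in electronic energy, in the gas phase, at B3LYP-D3(BJ)/def2-TZVP//B3LYP-D3(BJ)/def2-SVP. For the step as a whole the calculation arrives at a -1.5 kcal/mol reaction energy in electronic energy between the separate, relaxed molecules of the two sides at B3LYP-D3(BJ)/def2-TZVP//B3LYP-D3(BJ)/def2-SVP in the gas phase. The climb itself is a barrier in electronic energy above the reactant at its lowest located minimum at B3LYP-D3(BJ)/def2-TZVP//B3LYP-D3(BJ)/def2-SVP in the gas phase that comes to 19.4 kcal/mol. The blind forecast of 22.0 kcal/mol for the barrier in electronic energy above the reactant at its lowest located minimum at B3LYP-D3(BJ)/def2-TZVP//B3LYP-D3(BJ)/def2-SVP in the gas phase came out 2.6 kcal/mol too high.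

Next comes the geometry of the new bond. The calculated structures pair an N6-N9 distance of 1.35 Å at the product end of the path with an N6-N9 distance of 2.01 Å at the transition state. For this distance, the forecast of 1.95 Å for N6-N9 came out 0.06 Å too short, which counts as a hit.

Two definitions help before we go on to the electrons. Bond orders are Wiberg bond orders in the IAO basis and charges are IAO charges, at B3LYP-D3(BJ)/def2-SVP. On the attacking atom, the path leads from N6 with a charge of -0.31 e at the reactant end of the path to N6 with a charge of -0.18 e at the transition state. On its partner, the path leads from N9 with a charge of -0.14 e at the reactant end of the path to N9 with a charge of -0.07 e at the transition state.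

Now look at the three bonds in the saddle-point structure. The optimised geometry has a bond order of 0.43 for N6-N9, a bond order of 1.16 for C3-N5 and a bond order of 2.10 for N1-N9. N6-N9 has made 35% of its change in bond order. The path runs in one stage. On the position of the saddle point along that path, the blind forecast that the transition state would be central does not hold: the transition state is early.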